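The first reaction is `[H]/N=[C:1]1/C[C:2]1(C)/[CH:10]=[N:9]/[H].[H][H]>>[H]/N=[CH:1]/C/[C:2](C)=[CH:10]\[NH2:9]`, and the second reaction is `C[C:6](C)=[CH:14]N.N[CH:11]=[O:3]>>C[C:6]1(C)[C@H:11](N)[O:3][C@H:14]1N`. Of the opening of a three-membered ring by dihydrogen and the closure of a four-membered ring from an amino-substituted alkene and formamide, which has the higher barrier, in electronic energy and in free energy, and does the gap between the two stay the same?

The first reaction starts from a three-membered carbon ring that bears two imine groups. The ring consists of C1, C2 and an unlabelled methylene carbon. C1 holds an imine nitrogen outside the ring, and that nitrogen carries a hydrogen. C2 holds a methyl group and a side chain, the carbon C10, which is doubly bonded to N9. N9 carries a hydrogen of its own. The partner is dihydrogen, whose atoms are named Ha and Hb. C1 and N9 stand at the two ends of the chain of atoms C1, C2, C10, N9, and these two ends receive the hydrogens: Hb goes to C1, Ha goes to N9. C1-Hb forms, and N9-Ha forms. Ha-Hb breaks, and C2-C1 breaks, and the ring is open. N9-C10 drops to a single bond, and C2-C10 rises to a double bond. At the transition state the reacting atoms form a ring of six atoms: Hb, C1, C2, C10, N9 and Ha. The product is an open chain. C1 keeps its imine nitrogen and now bears Hb; the methylene carbon links C1 to C2; C2 keeps its methyl group; C10 bears N9 as an amino group that holds Ha. A carbon-carbon double bond and an amino group are there at the end that were absent at the start, and the ring is gone.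

The second reaction starts from an alkene and formamide. In the alkene, C6 carries two methyl groups and is doubly bonded to C14, and C14 carries a hydrogen and an amino group. In formamide, C11 carries a hydrogen and an amino group and is doubly bonded to O3. C6-C11 forms, and C14-O3 forms. C6-C14 drops to a single bond, and C11-O3 drops to a single bond. The reacting atoms form a ring of four atoms at the transition state: C6, C11, O3 and C14. The product is a ring too. Its four members are C6, C11, O3 and C14, three carbon atoms and one oxygen atom. C6 keeps both methyl groups, and C11 and C14 each keep their amino group. The drawing fixes the configuration at C11 and at C14. Each hydrogen stays on the atom that held it at the start.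

Set side by side in their drawings, in the first reaction a hydrogen is among the atoms whose bonds form or break, in the second reaction none is; both start from two molecules and end as one; the two are paired because their electronic barriers lie within 5.0 kcal/mol, their heavy atoms within three, they share no molecule and are not of one class. A ring is lost in the first drawing, and a ring is made in the second. The first product keeps one carbon-nitrogen double bond and gains a carbon-carbon double bond, while the second product holds no double bond at all. An amino group appears at the end of the first drawing, and both amino groups of the second drawing are there from the start. Counting all heavy atoms on a side, each drawing has five carbon atoms and two nitrogen atoms, and the second has an oxygen atom besides. In the drawing of the ring opening, the changing bonds reach a nitrogen atom, N9. In the drawing of the ring closure, they reach an oxygen atom, O3, and both nitrogen atoms there stay outside them.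

Each barrier is counted from the separated molecules; all stand at ωB97M-V/def2-TZVP on geometries from B3LYP-D3(BJ)/def2-SVP in the gas phase. Zero-point and thermal terms come from a frequency calculation at B3LYP-D3(BJ)/def2-SVP, at 298.15 K. The first reaction's barrier in kcal/mol: electronic energy 39.2; with zero-point energy 42.3; enthalpy 40.1; free energy (harmonic, 1 atm) 49.9; free energy (low modes after Grimme, 1 M) 47.9. The barrier of the second reaction, kind by kind, in kcal/mol: 42.0 (electronic energy), 43.6 (with zero-point energy), 42.4 (enthalpy), 56.6 (free energy, harmonic, 1 atm), 54.7 (free energy, low modes after Grimme, 1 M). From 1 atm to 1 M both free-energy barriers fall by 1.9 kcal/mol at 298.15 K (RT ln 24.46): in each reaction two molecules become one saddle point. Apart from the standard state, the last step moves the first reaction's barrier by -0.1 and the second's by 0.0 kcal/mol: the low modes' treatment after Grimme.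

The second reaction's barrier is the higher in both: by 2.8 kcal/mol in electronic energy and by 6.8 kcal/mol in free energy (low modes after Grimme, 1 M), a gap wider by 4.0 kcal/mol. Step by step, the first reaction's barrier less the second's changes by +1.5 with zero-point energy, by -1.0 on the way to enthalpy, by -4.4 on the way to free energy and by -0.1 kcal/mol in the last step; a plus raises the first reaction's barrier against the second's. The largest of the four parts is that of the step to free energy; in 42 of every 100 pairs of this kind (a hydrogen at the changing bonds in one reaction alone; both from two molecules to one) chosen as this one is, computed alike, in which one step leads at all, the same step leads; the step to free energy and zero-point energy pull against each other. From enthalpy to free energy (harmonic, 1 atm) the second reaction's barrier shifts by +14.2 and the first reaction's by +9.8 kcal/mol; 4.4 kcal/mol lies between the two steps, and the higher one is the second reaction's. The first reaction's step from enthalpy to free energy (harmonic, 1 atm), +9.8 kcal/mol, by its parts: +8.4 from translation, +0.9 from rotation, +0.5 kcal/mol from vibrations. The second reaction's step from enthalpy to free energy (harmonic, 1 atm), +14.2 kcal/mol, by its parts: +10.7 from translation, +5.6 from rotation, -2.1 kcal/mol from vibrations. The gap between the two steps comes from the motion of whole molecules (translation and rotation), 7.0 kcal/mol; 2.6 kcal/mol of it is taken back by the vibrations; the larger of the two differences comes from the motion of whole molecules in 82 of 100 pairs of this kind in which this step leads. In 67 of 100 pairs of this kind the zero-point step is the lower where a hydrogen is among the atoms whose bonds form or break; in this pair it is the other way round; here every pair of the kind is counted, whichever step leads, and only the two zero-point steps are compared.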